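Begin at the reactant end of the path, before any bond has started to change. You have two molecules there, and the whole step, labels included, is drawn like this: `[BH3-:6][NH3+:8].c1coc(C[CH:5]=[O:7])c1>>[BH2:6][NH2:8].c1coc(C[CH2:5][OH:7])c1`. What are they? On one side stands the amine borane `[BH3-][NH3+]`, on the other the aldehyde `O=CCc1ccco1`.

Look at the amine borane. B6 and N8 are joined by a single bond, with a formal negative charge on B6 and a formal positive charge on N8. B6 bears three hydrogens, and H6 is one of them. N8 bears three hydrogens as well, and H8 is one of those. Boron and nitrogen carry nothing else: this amine borane has no carbon group at either atom.

Now the aldehyde. C5 is double-bonded to O7 and bears one hydrogen of its own. Its remaining neighbour is a methylene group, and that group leads on to a furan ring. The furan ring has five members, four carbons and one oxygen, and the chain stands on a ring carbon right next to the ring oxygen.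

And at the other end of the arrow? There you find `BN`, with boron and nitrogen still joined and two hydrogens on each, and the alcohol `OCCc1ccco1`. As drawn, from left to right, this step is a transfer of two hydrogens from an amine borane to a carbonyl group.

Which bonds does that ask for? Look at each hydrogen on its own. H8 leaves nitrogen: H8-N8 breaks, and H8-O7 forms, which makes O7 the oxygen of a hydroxyl group. H6 leaves boron: B6-H6 breaks, and H6-C5 forms, which gives C5 a second hydrogen. So two bonds form and two break. C5-O7 drops to a single bond. B6-N8 is drawn single on both sides of the arrow, and the formal charges on B6 and N8 are gone from the product as drawn. The furan ring and the methylene group stand in the same form on both sides. Watch the pairing: O7 takes its hydrogen from N8, and C5 takes its hydrogen from B6.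

A bond's progress is the share made of its change in Wiberg bond order from end to end of the path; the energies, electronic, in the gas phase, at B3LYP-D3(BJ)/def2-SVP, count from the complex of the two partners. The barrier comes to 8.1 kcal/mol, the reaction energy to -20.1 kcal/mol. The saddle point has H8-O7 at 1.39 Å (bond order 0.27), H6-C5 at 1.39 Å (bond order 0.42), H8-N8 at 1.14 Å (bond order 0.62) and B6-H6 at 1.37 Å (bond order 0.52). 37%: so far, on the mean, the four forming and breaking bonds have come at the saddle point; over 97 steps of the class, computed alike, the median is 38%, and the middle eight tenths run from 35% to 41%: this step lies inside that span. Halved at the median of their reaction energies, -15.3 kcal/mol, these steps show a median of 38% at the saddle points of the more downhill half and of 39% in the other half: in this class the two halves do not part clearly; this step is of the more downhill half. Three classes computed alike, in the order of their median reaction energies, each with that median and with the median of how far the bonds have come at its saddle points: a 1,3-dipolar cycloaddition of an azide to an alkyne, 145 steps: -66.6 kcal/mol, 22%; this step's class, 97 steps: -15.3 kcal/mol, 38%; a loss of carbon dioxide from a 1,3,4-oxathiazol-2-one to a nitrile sulfide, 44 steps: +8.6 kcal/mol, 62%.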